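Both paths begin from the same two molecules, the nitrone `C/[CH:6]=[N+:5](/C)[O-:8]` and the alkyne `COC(=O)C[C:3]#[CH:7]`, and both join them into a ring of five atoms. The nitrone contributes C6, N5 and O8: C6 carries a methyl group and a hydrogen, N5 a second methyl group, and O8 bears the formal negative charge opposite the positive charge on N5. The alkyne contributes C3 and C7: C7 is the terminal carbon with its hydrogen, while C3 carries a methylene group linked to the ester group. Whichever way the two molecules meet, C6 and O8 each take up a new bond to the alkyne, C6-N5 drops to a single bond, and the triple bond C3-C7 appears as a double bond in the product.

The paths part over which alkyne carbon goes to which end of the nitrone. On the substituted carbon at oxygen path, `C/[CH:6]=[N+:5](/C)[O-:8].COC(=O)C[C:3]#[CH:7]>>COC(=O)C[C:3]1=[CH:7][C@H:6](C)[N:5](C)[O:8]1`, C6-C7 and O8-C3 form, and the product `COC(=O)C[C:3]1=[CH:7][C@H:6](C)[N:5](C)[O:8]1` has the chain-bearing C3 joined to O8. On the substituted carbon at carbon path, `C/[CH:6]=[N+:5](/C)[O-:8].COC(=O)C[C:3]#[CH:7]>>COC(=O)C[C:3]1=[CH:7][O:8][N:5](C)[C@H:6]1C`, C6-C3 and O8-C7 form, and the product `COC(=O)C[C:3]1=[CH:7][O:8][N:5](C)[C@H:6]1C` has C3 joined to C6, with the hydrogen-bearing C7 joined to O8. Three questions are open. How far have the new bonds come at each transition state? How high does each barrier stand? And where, in the distribution of charge, do the two transition states differ?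

For what comes next, by bond order is meant the Wiberg bond order in the IAO basis, by charge the IAO charge, at B3LYP-D3(BJ)/def2-SVP. At each transition state the reacting atoms form a ring of five atoms. In the calculation, the transition state is early in both paths. The path that joins C3 to O8 comes to 2.16 Å for C6-C7 and 2.15 Å for O8-C3 at the transition state of the substituted carbon at oxygen path. The optimised structure of the other path, with C3 joined to C6, has 2.22 Å for C6-C3 and 2.08 Å for O8-C7 at the transition state of the substituted carbon at carbon path. For that pair of bonds, C6-C3 and O8-C7 are about equally far along at the transition state of the substituted carbon at carbon path.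

The energies come next, and the level is ωB97M-V/def2-TZVP//B3LYP-D3(BJ)/def2-SVP in the gas phase, the energies are given in electronic energy and a barrier is counted from the separated molecules, unless something else is named. How high does each saddle point stand? From the substituted carbon at carbon path to the substituted carbon at oxygen path the barrier in electronic energy above the separated molecules at ωB97M-V/def2-TZVP//B3LYP-D3(BJ)/def2-SVP in the gas phase goes down by 2.1 kcal/mol, from 13.2 kcal/mol to 11.1 kcal/mol. With these two barriers in hand, the substituted carbon at oxygen path is favoured over the substituted carbon at carbon path, of the paths computed. As for the two products, the reaction energy in electronic energy between the separate, relaxed molecules of the two sides at ωB97M-V/def2-TZVP//B3LYP-D3(BJ)/def2-SVP in the gas phase on the substituted carbon at oxygen path, -51.9 kcal/mol, is lower than that on the substituted carbon at carbon path, -50.2 kcal/mol.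

The charges can now be set side by side. For the carbon of the nitrone, the charge on C6 at the transition state of the substituted carbon at carbon path, -0.02 e, and that at the transition state of the substituted carbon at oxygen path, -0.01 e, are about the same. For its oxygen, the charge on O8 at the transition state of the substituted carbon at oxygen path, -0.46 e, is more negative than that at the transition state of the substituted carbon at carbon path, -0.43 e. The alkyne carbons remain to be read. One saddle point has a charge of -0.27 e on C7 at the transition state of the substituted carbon at oxygen path and a charge of 0.03 e on C3. The other has a charge of -0.15 e on C7 at the transition state of the substituted carbon at carbon path and a charge of -0.11 e on C3.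

A second pair of barriers stands beside the pair already given: the barrier in electronic energy above the separated molecules at B3LYP-D3(BJ)/def2-SVP in the gas phase on the substituted carbon at carbon path, 7.6 kcal/mol, is higher than that on the substituted carbon at oxygen path, 5.3 kcal/mol.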